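Which groups sit on the reacting atoms? The reaction is drawn as `c1ccc([C:6]#[N+:9][N-:3][CH:4]=[O:8])cc1>>c1ccc(-[c:6]2[o:8][cH:4][n:3][n:9]2)cc1`. As drawn, from left to right, this step is a ring closure of an N-acyl nitrile imine to a 1,3,4-oxadiazole.

On the left, one open chain holds every reacting atom. A phenyl group sits on C6, and C6 is joined by a triple bond to N9. N9 bears a formal positive charge and is bonded to N3, which bears a formal negative charge. N3 is bonded in turn to C4, and C4 carries one hydrogen and a double bond to O8. N3 therefore bears a formyl group, and the molecule is neutral overall, with its two opposite charges on neighbouring nitrogens.

Which atoms have to meet? The two ends of the chain are C6 and O8, with N9, N3 and C4 between them. One bond forms in this step: C6-O8, the new bond from the phenyl-bearing carbon to the formyl oxygen. As drawn, no bond breaks.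

What becomes of the bonds already in the chain? C4-O8 drops to a single bond, and O8 now links C4 and C6. N3-C4 rises to a double bond. C6-N9 gives up its triple bond and, when the ring is written with alternating bonds, is a double bond.

What is new in the product? It has a five-membered ring of two carbons, two nitrogens and one oxygen, and neither nitrogen bears a formal charge. The phenyl group stands on one ring carbon, and the hydrogen stands on the other.

Both barriers are electronic energies in the gas phase, counted from the reactant at its lowest located minimum, on geometries from B3LYP-D3(BJ)/def2-SVP. This step's barrier is 6.6 kcal/mol at B3LYP-D3(BJ)/def2-SVP and 4.9 kcal/mol at ωB97M-V/def2-TZVP: it moves by -1.7 kcal/mol. Of its class 97 steps are computed alike: for them that move has a median of -1.6 kcal/mol, and eight of ten lie between -2.3 kcal/mol and -1.4 kcal/mol: this step lies inside that span. What to allow for on a next step of this class computed alike: 0.7 kcal/mol around the barrier at B3LYP-D3(BJ)/def2-SVP with the class's median added, as in eight of ten or more of these steps. For this step too the sum came within the allowance: 5.0 kcal/mol, 0.1 kcal/mol from its barrier at ωB97M-V/def2-TZVP; without the median added the miss is 1.7 kcal/mol; this step is itself among the 97 steps counted.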